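Faced with `COCC[S:5]C.C[CH:1](C)[Br:7]>>COCC[S@@+:5](C)[CH:1](C)C.[Br-:7]`, the forecaster thought of the sulfur of the sulfide going in at the carbon that holds bromine. As drawn, from left to right, this step is a bimolecular alkylation of a sulfide by an alkyl halide to a sulfonium salt. Partner A is `COCC[S:5]C`, which bears S5, and partner B is `C[CH:1](C)[Br:7]`, which bears C1 and Br7. In the drawing S5 carries a methyl group and a methoxyethyl chain, and C1 carries two methyl groups besides Br7. S5-C1 forms and C1-Br7 breaks. The left side of the drawing is neutral, and the right side holds a sulfonium cation and a bromide anion.

The forecaster reasoned that sulfur is a soft nucleophile well suited to carbon. It thought that the neutral charge of that sulfur would hold the attack back. The forecaster judged that the ether oxygen in the chain would neither help nor badly hurt. The two methyl groups on C1 should make the backside approach harder than at a primary halide, and they should raise the barrier. Bromide should be a good leaving group that would keep the barrier from being prohibitive. The forecaster concluded that the barrier would come from these points together: neutral sulfur and two methyl groups against a good leaving group.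

The forecaster pictured sulfur coming in opposite bromine, with a roughly trigonal carbon and both partial bonds long. Bromine should stand well beyond its normal bonding distance from C1, and sulfur should stand beyond a normal sulfonium bond by a comparable margin. The forecaster reasoned that the products are ions and that the step would be uphill in electronic energy. It concluded that the transition state would be late rather than central.

Now to the computed path. The path has a single stage. The transition state between the two ends has a single imaginary frequency of 294i cm-1. Of the stretching of the two forming and breaking bonds in the imaginary mode, S5-C1 makes up 55%, and of the stretching of the two forming and breaking bonds in the imaginary mode, C1-Br7 makes up 45%.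

How long are the two bonds at the top of the climb? Start with the bond that is lost. The path opens with C1-Br7 at 2.03 Å at the reactant end of the path, and the saddle point has C1-Br7 at 2.69 Å at the transition state. The forecast of 2.52 Å for C1-Br7 is 0.17 Å shorter than the calculated value. Turn now to the new bond. The finished cation has S5-C1 at 1.86 Å at the product end of the path, and the saddle point has S5-C1 at 2.69 Å at the transition state. The forecast of 2.38 Å for S5-C1 is 0.31 Å shorter than the calculated value. The three reacting atoms span an angle S5-C1-Br7 of 151° at the transition state.

How much bond is there at that point? By bond order is meant the Wiberg bond order in the IAO basis, by charge the IAO charge, at B3LYP-D3(BJ)/ma-def2-SVP (with p functions on hydrogen). The computed saddle point carries an S5-C1 bond order of 0.28 at the transition state and a C1-Br7 bond order of 0.36. S5-C1 has covered 30% of the way to its product bond order, and C1-Br7 has covered 61% of the way to its product bond order. The two forming and breaking bonds have made 46% of their change in bond order on average. The blind forecast that the transition state would be late does not hold: this is a central transition state.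

And where does the charge sit? At the bromine end the path opens with a charge of -0.19 e on Br7 at the reactant end of the path and reaches a charge of -0.71 e on Br7 at the transition state. For sulfur the pair is a charge of 0.03 e on S5 at the reactant end of the path and a charge of 0.19 e on S5 at the transition state. The carbon between them has a charge of -0.06 e on C1 at the reactant end of the path and a charge of 0.10 e on C1 at the transition state.

What a chemist wants from all this is the cost of the step. Barriers are counted from the complex of the two partners; unless something else is named they are given in electronic energy, in a conductor-like polarizable continuum model of acetonitrile, at ωB97M-V/def2-TZVP//B3LYP-D3(BJ)/ma-def2-SVP (with p functions on hydrogen); the geometries were optimised in that medium too. Next come the orbitals of the two partners. Partner A has the HOMO of partner A at -6.3 eV at B3LYP-D3(BJ)/ma-def2-SVP (with p functions on hydrogen), and partner B has the LUMO of partner B at -0.6 eV at B3LYP-D3(BJ)/ma-def2-SVP (with p functions on hydrogen). The gap from the HOMO of partner A to the LUMO of partner B at B3LYP-D3(BJ)/ma-def2-SVP (with p functions on hydrogen), 5.6 eV, is smaller than the gap from the HOMO of partner B to the LUMO of partner A at B3LYP-D3(BJ)/ma-def2-SVP (with p functions on hydrogen), 8.0 eV.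

The cost can be split into what each partner pays to reach its shape at the saddle point and what the two get back from each other. The 0.1 kcal/mol of electronic energy to distort partner A, the 20.7 kcal/mol of electronic energy to distort partner B and the electronic interaction energy of -9.1 kcal/mol between them add up to the barrier of 11.7 kcal/mol in electronic energy above the separated molecules at B3LYP-D3(BJ)/ma-def2-SVP (with p functions on hydrogen) in a conductor-like polarizable continuum model of acetonitrile. Between the two ends of the path, the computed figure is a reaction energy of -9.8 kcal/mol in electronic energy between the minima at the two ends of the path at ωB97M-V/def2-TZVP//B3LYP-D3(BJ)/ma-def2-SVP (with p functions on hydrogen) in a conductor-like polarizable continuum model of acetonitrile. The blind forecast that the step would be uphill does not hold at this level: between these minima it is downhill. For the climb from the complex, the calculation arrives at a barrier in electronic energy above the complex of the two partners at ωB97M-V/def2-TZVP//B3LYP-D3(BJ)/ma-def2-SVP (with p functions on hydrogen) in a conductor-like polarizable continuum model of acetonitrile that comes to 21.6 kcal/mol. The blind forecast of 24.0 kcal/mol for the barrier in electronic energy above the complex of the two partners at ωB97M-V/def2-TZVP//B3LYP-D3(BJ)/ma-def2-SVP (with p functions on hydrogen) in a conductor-like polarizable continuum model of acetonitrile lies 2.4 kcal/mol over the calculated value.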